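Take the structures as drawn, and start with the groups on the reacting atoms: `CCO[C:3](/[CH:9]=[N:5]/C)=[CH:1]/[O:2][SiH:7](C)C>>CCO/[C:3](=[CH:9]/[N:5](C)[SiH:7](C)C)[CH:1]=[O:2]`. What does oxygen O2 carry? It is joined to C1 and to silicon Si7, and Si7 bears one hydrogen and two methyl groups. And where does the chain run from there? C1 has one hydrogen and a double bond to C3; C3 bears an ethoxy group and is joined to C9; C9 has one hydrogen and a double bond to nitrogen N5, which bears a methyl group. You are looking at an open-chain silyl enol ether with an imine on its carbon C3. The step drawn here, read from left to right, is a 1,5-shift of a silyl group from oxygen to nitrogen. Which bonds change? N5-Si7 forms and O2-Si7 breaks. C1-O2 rises to a double bond, C3-C1 drops to a single bond, C9-C3 rises to a double bond, and N5-C9 drops to a single bond. What is new in the product? C1 and O2 are now an aldehyde group on C3, and N5 now bears the silyl group beside its methyl group. Geometries from B3LYP-D3(BJ)/def2-SVP; on them electronic energies in the gas phase, barriers from the reactant at its lowest located minimum. This step's barrier reads 4.8 kcal/mol at B3LYP-D3(BJ)/def2-SVP and 7.6 kcal/mol at B3LYP-D3(BJ)/def2-TZVP, a move by +2.8 kcal/mol. Over 64 steps of the class, computed alike, that change has a median of +1.1 kcal/mol; its middle eight tenths run from +0.7 kcal/mol to +3.0 kcal/mol: this step lies inside that span. Between B3LYP-D3(BJ)/def2-SVP and B3LYP-D3(BJ)/def2-TZVP the class moves by +1.1 kcal/mol in the median, less than the scatter around it: what counts on a next step of this class computed alike is the allowance, 1.9 kcal/mol around the barrier at B3LYP-D3(BJ)/def2-SVP with the median added: it held in eight of ten or more of these steps. If nothing is added, this step's barrier at B3LYP-D3(BJ)/def2-SVP is 2.8 kcal/mol off the one at B3LYP-D3(BJ)/def2-TZVP; the sum with the median, 5.9 kcal/mol, is 1.7 kcal/mol off, within the allowance. This step belongs to the 64 steps counted.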